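`CCC[CH2:6][OH:4].C[C@H](F)[CH:7]=[O:3]>>CCC[CH:6]=[O:4].C[C@H](F)[CH2:7][OH:3]`

`CCC[CH2:6][OH:4].C[C@@H](Br)[CH:7]=[O:3]>>CCC[CH:6]=[O:4].C[C@@H](Br)[CH2:7][OH:3]`

As drawn, from left to right, either reaction is an uncatalysed transfer of two hydrogens from an alcohol to a carbonyl group.

Same in the fluoro member and the bromo member: the alcohol is butanol, a straight four-carbon chain ending in C6, and C6 carries O4, with H4 on O4 and H6 on C6. The partner in each is a three-carbon aldehyde with C7 as the carbonyl carbon and O3 as the carbonyl oxygen. Next to C7 stands a carbon bearing a methyl group, a hydrogen and a halogen. The bond changes are common to both: H6-C7 forms, H4-O3 forms, H6-C6 breaks, O4-H4 breaks. C6-O4 rises to a double bond and C7-O3 drops to a single bond.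

The one changed group is that halogen: fluorine in the fluoro member, bromine in the bromo member. It sits on the carbon next to C7, an atom that gains a bond, and its own bond to that carbon neither forms nor breaks. Products: the butanol becomes butanal in each case. The aldehyde becomes a primary alcohol, with the former H6 now on C7 and the former H4 now on O3, and the halogen stays on the neighbouring carbon.

Two barriers that lie 1.0 kcal/mol or less apart count as too close to call; for either member a barrier is the height above the separated molecules; every barrier below is computed at B3LYP-D3(BJ)/def2-SVP in the gas phase; one set of geometries, from B3LYP-D3(BJ)/def2-SVP, serves both kinds of energy, and the harmonic frequencies come from there too; a free energy here means 298.15 K and an ideal gas at 1 atm for every molecule; two freely moving molecules have become one body at the saddle point, which trades translation and rotation for vibration, and the free energy counts this trade where the electronic energy does not. For the fluoro member the barrier in electronic energy is 16.4 kcal/mol, for the bromo member it is 18.0 kcal/mol: the fluoro member has the lower barrier, by 1.6 kcal/mol. In free energy one finds a barrier of 25.9 kcal/mol for the fluoro member and of 27.5 kcal/mol for the bromo member, a gap of 1.6 kcal/mol with the fluoro member as the lower. The fluoro member's barrier moves by +9.5 kcal/mol from electronic energy to free energy, the bromo member's by +9.5 kcal/mol; the gap, the bromo member's barrier less the fluoro member's, stays at +1.6 kcal/mol: unchanged to the tenth. Taking the counted pairs of the class together, 250 pairs of 226 reactions, a gap moves by 0.5 kcal/mol in the median where a barrier moves by 9.8 kcal/mol (sizes alone), and by 0.9 kcal/mol or less in eight pairs of ten; among the 136 pairs with a called gap in electronic energy the order is the same in free energy for 110, the other way round for none and too close to call for 26; this pair is among those counted. Turning to a further pair of the class, the gap in free energy is estimated as the gap in electronic energy, plus or minus 0.9 kcal/mol in eight cases of ten; a barrier by itself moves by 9.8 kcal/mol in the median, at least twice as far as a gap (0.5 kcal/mol); how true the harmonic treatment is lies outside these numbers. Here the gap moves by 0.0 kcal/mol, which is within the allowance of 0.9 kcal/mol; and the order stands: the lower barrier is the fluoro member's in electronic energy and in free energy.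

How often such an estimate holds was counted on some computed cases of the class; for further cases it may hold less often.

Outside that comparison, on the same geometries, the more reliable ωB97M-V/def2-TZVP gives electronic barriers of 24.9 kcal/mol for the fluoro member and 25.7 kcal/mol for the bromo member.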